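Student: how do I get from two drawn reactants to a barrier and a reaction energy here?

Let us put it as a problem. Take the reaction `O[CH:4]=[CH2:6].C=[C:8]1N[CH:9]1[CH3:5]>>C=[C:8](N[CH:9]=[CH2:5])[CH:4](O)[CH3:6]`. What are the barrier and the reaction energy, in the following convention? The saddle point and the energies are the RGD1 data set's: electronic energies at B3LYP-D3/TZVP in the gas phase, each side as the set optimised it, each molecule on its own. The set assigned the saddle point to this reaction with a trained classifier and reports no path followed from it at a DFT level. Bond orders (Wiberg, IAO basis) and IAO charges are ours, at B3LYP-D3(BJ)/def2-SVP on the set's geometries.

Begin with the structures. One reactant, `[CH2:6]=[CH:4]O`, is an alkene that bears a hydroxyl group on C4, with C6 as its methylene carbon. The other reactant, `C=[C:8]1N[CH:9]1[CH3:5]`, is a three-membered ring of C8, nitrogen and C9, with a methyl group, C5, on C9. In the product `[CH2:5]=[CH:9]N[C:8](=C)[CH:4]([CH3:6])O` that small ring is open. Reading the two sides against each other, C4-C8 forms and C6-H5 forms, while C8-C9 breaks and C5-H5 breaks. C9-C5 rises to a double bond, and C4-C6 drops to a single bond.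

What kind of transition state handles all of this? The reacting atoms C4, C6, H5, C5, C9 and C8 form a ring of six atoms.

How far has each of the two new bonds come at the saddle point? On this question, the bond order of C6-H5 at the transition state, 0.42, and that of C4-C8, 0.41, are about the same. And the two bonds that break? Here the bond order of C5-H5 at the transition state, 0.50, and that of C8-C9, 0.54, are about the same. Where does the saddle point lie between the two sides? By the computed bond orders, the four forming and breaking bonds have made 45% of their change in bond order on average at the transition state, and the saddle point is central.

How high is the barrier? The calculation gives a 57.0 kcal/mol barrier above the separate reactants. What does opening the small ring and making the new bonds return? The computed result is a reaction energy of -44.4 kcal/mol. For the way back, the same energies give a 101.4 kcal/mol reverse barrier above the product.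

In short: a barrier of 57.0 kcal/mol above the separate reactants at B3LYP-D3/TZVP; a reaction energy of -44.4 kcal/mol at B3LYP-D3/TZVP.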